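Student: Take `[O:7]=[CH2:8].[H]/N=[CH:2]/[C:4](C)(O)[OH:5]>>C[C:4](O)=[O:5].[H]/N=[CH:2]/[CH2:8][OH:7]`: how high is its barrier, and how far does that number differ from one level of theory to another?

Tutor: Let us start with the bonds. C8-C2 forms and O7-H5 forms, while C2-C4 breaks and H5-O5 breaks. C4-O5 rises to a double bond, and C8-O7 drops to a single bond. Read off the drawing, H5 moves from O5 to O7, and C2, with its double bond to nitrogen, moves from C4 to C8. C4 keeps its methyl group and its second hydroxyl group, and that side of the reaction ends as the acid.

At the saddle point of this step, the reacting atoms C8, O7, H5, O5, C4 and C2 form a ring of six atoms. This structure and the minima on both sides were optimised at B3LYP-D3(BJ)/def2-SVP, and every other level here is a single point on those geometries. How high does the saddle point stand? How far does the number differ from level to level?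

For this step, barriers are counted from the separated molecules; unless something else is named they are given in electronic energy, in the gas phase, at B3LYP-D3(BJ)/def2-SVP. The calculation arrives at a 37.3 kcal/mol barrier in electronic energy above the separated molecules at B3LYP-D3(BJ)/def2-SVP in the gas phase. The single point that keeps the basis set and sets the dispersion term aside brings a 42.3 kcal/mol barrier in electronic energy above the separated molecules at B3LYP/def2-SVP//B3LYP-D3(BJ)/def2-SVP in the gas phase. Another functional with another basis set brings a 46.8 kcal/mol barrier in electronic energy above the separated molecules at M06-2X/def2-TZVP//B3LYP-D3(BJ)/def2-SVP in the gas phase. A third functional on that same basis set yields a 48.1 kcal/mol barrier in electronic energy above the separated molecules at ωB97M-V/def2-TZVP//B3LYP-D3(BJ)/def2-SVP in the gas phase.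

Now the products against the reactants. The geometry's own level yields a -23.5 kcal/mol reaction energy in electronic energy between the separate, relaxed molecules of the two sides at B3LYP-D3(BJ)/def2-SVP in the gas phase. Next stands a -24.9 kcal/mol reaction energy in electronic energy between the separate, relaxed molecules of the two sides at B3LYP/def2-SVP//B3LYP-D3(BJ)/def2-SVP in the gas phase. Then comes a -23.6 kcal/mol reaction energy in electronic energy between the separate, relaxed molecules of the two sides at M06-2X/def2-TZVP//B3LYP-D3(BJ)/def2-SVP in the gas phase, and the remaining single point gives a -23.1 kcal/mol reaction energy in electronic energy between the separate, relaxed molecules of the two sides at ωB97M-V/def2-TZVP//B3LYP-D3(BJ)/def2-SVP in the gas phase.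

What separates each barrier from the one at the geometry's own level? The dispersion term comes as an item of its own: at B3LYP-D3(BJ)/def2-SVP, in electronic energy, the D3(BJ) dispersion term lowers the barrier, counted from the separated molecules, by 5.1 kcal/mol. For the next level in the row, in electronic energy in the gas phase, the change from B3LYP-D3(BJ)/def2-SVP to M06-2X/def2-TZVP//B3LYP-D3(BJ)/def2-SVP raises the barrier, counted from the separated molecules, by 9.6 kcal/mol. And for the remaining level, in electronic energy in the gas phase, the change from B3LYP-D3(BJ)/def2-SVP to ωB97M-V/def2-TZVP//B3LYP-D3(BJ)/def2-SVP raises the barrier, counted from the separated molecules, by 10.8 kcal/mol.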